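What do the exo and the endo paths of a three-nitrogen chain adding to cyclopropene look like at their transition states, and how do their barriers compare?

One molecule is `CC[N-:4]/[N+:2](C)=[N:6]/C`. It is an open chain of three nitrogens. N4 at one end carries an ethyl group and the formal negative charge. N2 in the middle carries a methyl group and the formal positive charge. N6 at the other end carries a methyl group and is joined to N2 by a double bond. The other molecule is `C1[CH:5]=[CH:7]1`, a three-membered carbon ring. C5 and C7 are joined by its double bond, each bears one hydrogen, and the third ring atom is a methylene group bonded to both.

The two end nitrogens of the chain meet the two alkene carbons, as the reaction shows: `CC[N-:4]/[N+:2](C)=[N:6]/C.C1[CH:5]=[CH:7]1>>CC[N:4]1[N:2](C)[N:6](C)[C@@H:5]2C[C@H:7]12`. N6-C5 is a new bond and N4-C7 is a new bond. N6-N2 drops to a single bond, and C5-C7 drops to a single bond. The product `CC[N:4]1[C@H:7]2C[C@H:5]2[N:6](C)[N:2]1C` holds a five-membered ring of N4, N2, N6, C5 and C7, and C5 and C7 remain in the three-membered ring with the methylene group.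

The fork lies in the approach. Both paths make these same bonds and end in this same product. They go by the names exo and endo. At each transition state the reacting atoms form a ring of five atoms. On the exo path the methylene group points away from N2, and on the endo path it points to the side of N2.

The forecaster reasoned that the two paths would differ only through the contacts of the methylene group and the hydrogens on C5 and C7 with the nitrogen chain. It reasoned that the methylene hydrogens would make weak attractive contact with the chain on the endo path. On the exo path the hydrogens on C5 and C7 were expected to bend toward the methyl and ethyl groups of the chain. The forecaster thought that the methyl group on N2 would not punish the endo approach strongly. The forecaster expected that the endo transition state would lie lower than the exo one.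

The level is ωB97M-V/def2-TZVP//B3LYP-D3(BJ)/def2-SVP in the gas phase and the energies are given in electronic energy, unless something else is named; a barrier is counted from the separated molecules. The blind forecast that the endo path would have the lower barrier does not hold: the barrier in electronic energy above the separated molecules at ωB97M-V/def2-TZVP//B3LYP-D3(BJ)/def2-SVP in the gas phase on the exo path, 12.6 kcal/mol, and that on the endo path, 12.1 kcal/mol, are about the same.

The next question is how each transition state is built. By bond order is meant the Wiberg bond order in the IAO basis, at B3LYP-D3(BJ)/def2-SVP. Take the exo path with its two new bonds. N6-C5 at the exo transition state, 2.18 Å, is shorter than N4-C7, 2.33 Å. As for progress, at the exo transition state, N6-C5 and N4-C7 are about equally far along. The endo path comes next. N4-C7 at the endo transition state, 2.26 Å, is longer than N6-C5, 2.14 Å. For this path, N6-C5 and N4-C7 are about equally far along at the endo transition state.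

With both structures in hand, the barriers can be set side by side. The barrier in electronic energy above the separated molecules at ωB97M-V/def2-TZVP//B3LYP-D3(BJ)/def2-SVP in the gas phase of the endo path and that of the exo path lie 0.5 kcal/mol apart, which counts as about the same. The endo path and the exo path lie too close to name a winner.

Where do the two transition states differ? Bond by bond, N6-C5 at the endo transition state, 2.14 Å, is shorter than that bond at the exo transition state, 2.18 Å. For the other new bond, N4-C7 at the endo transition state, 2.26 Å, is shorter than that bond at the exo transition state, 2.33 Å. On the overall measures, the two paths are about the same in the mean share of their change in bond order that the two forming bonds have made and the synchronicity, all at the transition state. Along the path, the transition state is early in both paths. On the overall change between the two sides, the reaction energy in electronic energy between the separate, relaxed molecules of the two sides at ωB97M-V/def2-TZVP//B3LYP-D3(BJ)/def2-SVP in the gas phase on the exo path, -58.3 kcal/mol, and that on the endo path, -58.3 kcal/mol, are about the same. Finally, the barrier in electronic energy above the separated molecules at B3LYP-D3(BJ)/def2-SVP in the gas phase on the exo path, 7.7 kcal/mol, and that on the endo path, 7.6 kcal/mol, are about the same.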